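In `CC(=O)[C:1]1=[CH:8][C@H:5]2[O:9][C:4](=O)[C@:7]1(C(F)(F)F)[CH:2]=[CH:6]2>>O=[C:4]=[O:9].CC(=O)[c:1]1[c:7](C(F)(F)F)[cH:2][cH:6][cH:5][cH:8]1` the bonds that have to break are C7-C4 and C5-O9, and the other changes are changes of bond order. The step drawn here, read from left to right, is a retro-Diels-Alder loss of carbon dioxide from the bicyclic adduct of a 2-pyrone and an alkyne. The reactant `CC(=O)[C:1]1=[CH:8][C@@H:5]2[CH:6]=[CH:2][C@@:7]1(C(F)(F)F)[C:4](=O)[O:9]2` is a bicycle whose two bridgehead carbons, C5 and C7, are joined by three bridges of two atoms each. One bridge is the lactone unit, with O9 on C5 and the carbonyl carbon C4 on C7. Another bridge is the double bond C2-C6, with C2 joined to C7 and C6 joined to C5, and each of these two carbons carries a hydrogen. The remaining bridge is the double bond C1-C8, with C1 joined to C7 and C8 joined to C5; C1 carries the acetyl group and C8 a hydrogen. C7 is a quaternary carbon, bearing the trifluoromethyl group as well as C1, C2 and C4. C5 bears one hydrogen in addition to O9, C6 and C8. The departing unit, C4 with O9 and the carbonyl oxygen, is `O=[C:4]=[O:9]`, in which O9-C4 rises to a double bond. In the other product, `CC(=O)[c:1]1[cH:8][cH:5][cH:6][cH:2][c:7]1C(F)(F)F`, the carbons C1, C8, C5, C6, C2 and C7 make up a new benzene ring: C7 holds the trifluoromethyl group beside the acetyl group on C1, and C5 now holds a hydrogen as its one substituent. The geometries come from B3LYP-D3(BJ)/def2-SVP; the barriers, electronic energies in the gas phase, count from the reactant at its lowest located minimum. -0.9 kcal/mol: by so much this step's barrier moves from B3LYP/def2-SVP, 16.2 kcal/mol, to B3LYP-D3(BJ)/def2-SVP, 15.3 kcal/mol. The 357 steps of its class computed alike show -0.4 kcal/mol in the median for that change, eight of ten between -0.7 kcal/mol and -0.1 kcal/mol: this step lies under the lower end of that span. With the median of the class added, the barrier at B3LYP/def2-SVP met the one at B3LYP-D3(BJ)/def2-SVP within 0.3 kcal/mol in eight of ten or more of the counted steps; the same sum and allowance serve for a next step computed alike. Left as it stands, this step's 16.2 kcal/mol at B3LYP/def2-SVP lies 0.9 kcal/mol from its barrier at B3LYP-D3(BJ)/def2-SVP; adding the median gives 15.8 kcal/mol and leaves 0.5 kcal/mol: outside the allowance. The 357 steps counted include this step.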